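What happens along the step `O=[C:2]=[C:5](Cl)Cl.CCOC[C:1]#[CH:4]>>CCOC[C:1]1=[CH:4][C:5](Cl)(Cl)[C:2]1=O`, what does its transition state look like, and how high is its barrier?

C5-C4 and C2-C1 have to form, and no bond is drawn as breaking. C5-C2 drops to a single bond, and C1-C4 drops to a double bond. The step drawn here, read from left to right, is a [2+2] cycloaddition of a ketene with an alkyne to a cyclobutenone. Partner A is `O=[C:2]=[C:5](Cl)Cl`, which bears C2 and C5, and partner B is `[CH:4]#[C:1]COCC`, which bears C1 and C4.

The groups on the reacting atoms can be read straight from the drawing. C2 carries the oxygen, and C5 carries both chlorines. C1 carries the ethoxymethyl side chain, and C4 is the alkyne end with its hydrogen. Read off the labels, the carbon bearing oxygen joins the carbon bearing the side chain, and the carbon bearing the chlorines joins the carbon bearing hydrogen. The ring of the drawn product has four atoms, and its one remaining carbon-carbon double bond lies between the two former alkyne carbons.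

Three things stay open: how the new bonds look at the saddle point, which partner gives electrons, and what it costs to bend each partner into shape.

The optimised saddle point has 2.81 Å for C5-C4 and 1.76 Å for C2-C1 at the transition state. The new ring then has a C5-C4 distance of 1.51 Å at the product end of the path and a C2-C1 distance of 1.50 Å. To compare the two new bonds, the bond orders are of Wiberg's kind, in the IAO basis and the charges are IAO charges, at B3LYP-D3(BJ)/def2-SVP. Which of them has come further? At the transition state, C5-C4 is less advanced than C2-C1, because the bond order of C2-C1 at the transition state, 0.51, is larger than that of C5-C4, 0.13. Where on the path does the saddle point lie? The two forming bonds have made 32% of their change in bond order on average at the transition state, and the saddle point is early. What motion carries the system across it? The calculation finds a single imaginary frequency of 194i cm-1, and of the stretching of the two forming bonds in the imaginary mode, C2-C1 makes up 98%.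

For the energies, here the level is ωB97X-D/def2-TZVP//B3LYP-D3(BJ)/def2-SVP in the gas phase, energies are told in electronic energy and a barrier is measured from the separated molecules, save where something else is named. Each partner has a filled and an empty frontier orbital to offer, and two pairings are open. Which one serves? The gap from the HOMO of partner B to the LUMO of partner A at B3LYP-D3(BJ)/def2-SVP, 4.6 eV, is smaller than the gap from the HOMO of partner A to the LUMO of partner B at B3LYP-D3(BJ)/def2-SVP, 7.1 eV, and partner B has given up 0.27 e of charge at the transition state. At the carbon bound to oxygen, the charges run from C2 with a charge of 0.41 e at the reactant end of the path to C2 with a charge of 0.31 e at the transition state.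

What does the bending cost? The electronic distortion energy of partner A at B3LYP-D3(BJ)/def2-SVP in the gas phase, 26.1 kcal/mol, is larger than that of partner B, 7.1 kcal/mol. Set against this cost, the two bent partners have an electronic interaction energy of -21.4 kcal/mol between the two distorted partners at the transition state at B3LYP-D3(BJ)/def2-SVP in the gas phase.

How high is the climb? The computed step has a barrier of 19.2 kcal/mol in electronic energy above the separated molecules at ωB97X-D/def2-TZVP//B3LYP-D3(BJ)/def2-SVP in the gas phase. Where does the step end? The four-membered ring lies at a reaction energy of -55.2 kcal/mol in electronic energy between the separate, relaxed molecules of the two sides at ωB97X-D/def2-TZVP//B3LYP-D3(BJ)/def2-SVP in the gas phase.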